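Which bonds have to be made and broken when `C[C:2](=O)[O:5]/[CH:4]=[CH:9]\[CH:1]=[N:3]\c1ccc(C(F)(F)F)cc1>>C[C:2](=O)[N:3](c1ccc(C(F)(F)F)cc1)/[CH:1]=[CH:9]\[CH:4]=[O:5]` is read from left to right?

N3-C2 has to form and O5-C2 has to break. As drawn, from left to right, this step is a 1,5-shift of an acyl group from oxygen to nitrogen.

In the reactant, C2 is the carbonyl carbon of an acetate ester: it bears a methyl group and a carbonyl oxygen, and it has a single bond to O5. O5 is bonded to C4, a carbon with one hydrogen, and C4 is joined by a double bond to C9. The drawing places O5 and C1 cis across that double bond. C9 is bonded to C1 by a single bond. The far end of the chain is an imine: C1 has one hydrogen and a double bond to N3. N3 bears a benzene ring with a trifluoromethyl group para to the nitrogen. Neither side of the reaction carries a formal charge.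

In the product, N3 is an amide nitrogen bonded to C2, C1 and the benzene ring. N3-C1 drops to a single bond. C1-C9 rises to a double bond. C9-C4 drops to a single bond. C4-O5 rises to a double bond. O5 is now the oxygen of an aldehyde at C4, the end of the chain opposite N3.

As its zero a barrier has the reactant at its lowest located minimum; no structure was relaxed in a solvent model: each such model acts on the gas-phase geometries as they are; every barrier here is an electronic energy at B3LYP-D3(BJ)/def2-SVP. For this step a barrier of 13.5 kcal/mol in the gas phase stands beside one of 13.0 kcal/mol in a conductor-like polarizable continuum model of acetonitrile, and the shift is -0.5 kcal/mol. Taking the 155 counted steps of the class together, the median shift of the barrier is -1.8 kcal/mol; eight of ten lie between -2.9 kcal/mol and -0.5 kcal/mol; this step, itself counted, lies at the upper edge of that span. When a further step of the class is taken up, take 1.8 kcal/mol off the value in the gas phase, and the result estimates that step's barrier in the conductor-like model of acetonitrile, in most cases within 1.3 kcal/mol (so far does the span reach from its median); the margin tells how well the one medium's barrier can stand in for the other's, nothing on the continuum model's accuracy; the margin of this class is larger than half of its median shift (1.3 kcal/mol against 1.8 kcal/mol): in eight of ten counted steps the barrier shifts the same way, by -2.9 kcal/mol at one end and -0.5 kcal/mol at the other. This step's barrier by the rule is 13.5 kcal/mol less 1.8 kcal/mol, which is 11.7 kcal/mol, while the conductor-like model of acetonitrile gives 13.0 kcal/mol; the gap, 1.3 kcal/mol, lies inside the margin; had nothing been taken off, only 0.5 kcal/mol would lie between the two: this step is served better without the rule.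

How often such an estimate holds was counted on some computed cases of the class; for further cases it may hold less often.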